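`N#C[C:4]#[N+:8][O-:5].C[C:1]1=[CH:9]CCC1=O`

Let us draw the ring first. Five atoms carry the whole event: C4, N8 and O5 from one partner, C1 and C9 from the other. They come from `N#C[C:4]#[N+:8][O-:5]`, where C4 bears a cyano group, N8 carries the formal positive charge and O5 the negative one, and from `C[C:1]1=[CH:9]CCC1=O`, a five-membered ring ketone in which C1 holds the methyl group and sits next to the carbonyl carbon, while C9 holds a hydrogen. The product we are heading for is `C[C@@:1]12C(=O)CC[C@@H:9]1[C:4](C#N)=[N:8][O:5]2`.

Now the bonds. C4-C9 forms and O5-C1 forms, and these two close the new ring onto the old one. C4-N8, drawn triple at the start, is a double bond in the product. C9-C1 drops to a single bond. Both C1 and C9 end up as stereocentres, C1 with four non-hydrogen neighbours.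

What do we want to know? Where on the way does the energy reach its top, and how high is that top? Do the carbon-carbon bond and the carbon-oxygen bond close side by side, or does one go ahead of the other? And is there any stop on the way?

Before we walk along, two conventions. For the bonding, bond orders are Wiberg bond orders in the IAO basis and charges are IAO charges. For the energies, barriers are counted from the complex of the two partners; unless something else is named they are given in electronic energy, in the gas phase, at B3LYP-D3(BJ)/def2-SVP.

We start at the reactant end and look at the two gaps that have to close, the one between C4 and C9 and the one between O5 and C1. In the calculation, 4% into the stretch of the path in which the bonds change, the electronic energy at B3LYP-D3(BJ)/def2-SVP in the gas phase stands at 12.1 kcal/mol above the complex of the two partners; C4-C9 is 2.48 Å long (bond order 0.08), O5-C1 is 2.64 Å long (0.04).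

Next we ask where the top lies. On this path the transition state comes at 25% of the stretch of the path in which the bonds change, and judged by how far the bond changes have come, the transition state is early. At that place the computed profile shows a barrier of 16.5 kcal/mol in electronic energy above the complex of the two partners at B3LYP-D3(BJ)/def2-SVP in the gas phase. A single-point energy on the same geometries gives a barrier of 18.7 kcal/mol in electronic energy above the complex of the two partners at ωB97M-V/def2-TZVP//B3LYP-D3(BJ)/def2-SVP in the gas phase.

Past the top, what we keep our eyes on is again the pair of closing contacts, now on the product side of the hill. We want a point where the two can be told apart by length and by bond order, so we go on toward the product end. There, 74% into the stretch of the path in which the bonds change, the electronic energy at B3LYP-D3(BJ)/def2-SVP in the gas phase stands at 9.5 kcal/mol below the complex of the two partners; C4-C9 is 1.58 Å long (bond order 0.90), O5-C1 is 2.01 Å long (0.55).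

Is there a resting place anywhere between the two ends? According to the calculation, the path runs in one stage.

That leaves the question of sequence for the two new bonds. We can mark for each one the place where its own change is at the midpoint. For the carbon-carbon contact, C4-C9 reaches half of its change at 37% of the stretch of the path in which the bonds change. For the oxygen end, O5-C1 reaches half of its change at 59% of that stretch. As for the sequence itself, along the path O5-C1 lags behind C4-C9.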